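`[CH3:3][OH:5].C[C:6](CC(F)(F)F)=[O:7]`

Which bonds have to be made and broken? Find H3-C6, H5-O7, H3-C3 and O5-H5 in the reaction as drawn: `[CH3:3][OH:5].C[C:6](CC(F)(F)F)=[O:7]>>[CH2:3]=[O:5].C[C@@H:6](CC(F)(F)F)[OH:7]`. The step drawn here, read from left to right, is an uncatalysed transfer of two hydrogens from an alcohol to a carbonyl group.

What are you looking at on the left? `[CH3:3][OH:5]` is methanol: C3 bears three hydrogens, one of them H3, and is joined by a single bond to O5, and O5 bears H5. `C[C:6](=[O:7])CC(F)(F)F` is a ketone: C6 is joined by a double bond to O7, and its two other neighbours are a methyl group and a methylene carbon that carries the trifluoromethyl group. Neither molecule has a ring or a formal charge. Six named atoms take part: C3, O5, H5 and H3 in methanol, C6 and O7 in the ketone.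

Now count the changes: two bonds form, two break, and two carbon-oxygen bonds change order. Where does each hydrogen end up? H3-C3 breaks and H3-C6 forms, which places the carbon-bound hydrogen of methanol on the carbonyl carbon of the ketone. O5-H5 breaks and H5-O7 forms, which places the hydroxyl hydrogen of methanol on the carbonyl oxygen. And the two carbon-oxygen bonds? C3-O5 rises to a double bond, and C6-O7 drops to a single bond. What stays untouched? The methyl group, the methylene carbon, the trifluoromethyl group with its three fluorines and the two unnamed hydrogens on C3 all keep their bonds.

On the right you have `C=O`, which is formaldehyde, and `C[C@H:6]([OH:7])CC(F)(F)F`, a secondary alcohol whose C6 now bears four different groups and is drawn with one configuration.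

Both barriers count from the separated molecules, at B3LYP-D3(BJ)/def2-SVP, with geometries and harmonic frequencies of that level, as ideal gases at 298.15 K and 1 atm each; in this class two molecules meet at the saddle point. A Gibbs free energy of activation adds to the electronic barrier the changes in zero-point energy, thermal enthalpy and, times minus the temperature, entropy. 22.6 kcal/mol in electronic energy, 32.2 kcal/mol in free energy: a correction of +9.6 kcal/mol. Two molecules become one unit at the saddle point, so free motion turns into vibration: the entropy term alone comes to +13.1 kcal/mol. 91 reactions of the class are counted: their median correction is +9.7 kcal/mol, and four of five run from +8.9 kcal/mol to +10.4 kcal/mol; here it lies inside that range. Among these reactions a correction of +9.7 kcal/mol brought the electronic barrier to the one in free energy, within a margin of 0.8 kcal/mol, in at least four cases in five. For this reaction the sum is 32.3 kcal/mol, the computed barrier 32.2 kcal/mol: a gap of 0.1 kcal/mol, inside the margin. B3LYP-D3(BJ)/def2-SVP puts this step's electronic barrier too low: on the same geometries ωB97M-V/def2-TZVP gives 32.1 kcal/mol.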